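`CC[CH:2]=[N+:9]=[N-:5].CS(=O)(=O)[C:3]#[N:6]`

Five reacting atoms make up the ring in which the bonds change: C2, N9, N5, N6 and C3. The step as drawn is `CC[CH:2]=[N+:9]=[N-:5].CS(=O)(=O)[C:3]#[N:6]>>CC[C@@H:2]1[N:9]=[N:5][N:6]=[C:3]1S(C)(=O)=O`. The step drawn here, read from left to right, is a 1,3-dipolar cycloaddition of a diazo compound to a cyano group. In this pair, partner A is `CC[CH:2]=[N+:9]=[N-:5]`, which bears C2, N5 and N9, and partner B is `CS(=O)(=O)[C:3]#[N:6]`, which bears C3 and N6.

Reading the two sides, two bonds form, C2-C3 and N5-N6, and these close the ring. C2-N9 drops to a single bond, and C3-N6, a triple bond on the left, is drawn double in the product. C2 carries an ethyl group and one hydrogen. N9 is the middle nitrogen of the diazo chain and N5 is its end. C3 carries the methylsulfonyl group, and N6 is the nitrogen of the cyano group. Do C2-C3 and N5-N6 close in one go, and how high is the climb?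

How long are the new bonds at the transition state? The optimised structure has 2.04 Å for C2-C3 and 2.60 Å for N5-N6 at the transition state. Bond orders come next, and charges are IAO charges and bond orders are Wiberg bond orders in the IAO basis, at B3LYP-D3(BJ)/def2-SVP. Which of the two new bonds has come further? C2-C3 has made 36% of its change in bond order at the transition state, and N5-N6 has made 14% of its change in bond order. Along the path N5-N6 lags behind C2-C3. Along the path the bonds change in one stage, and this is an early transition state.

Which partner gives electrons as the ring closes? In the calculation, partner A has given up 0.31 e of charge at the transition state, and partner B has taken up 0.31 e of charge at the transition state. The orbital energies speak to the same question: the gap from the HOMO of partner B to the LUMO of partner A at B3LYP-D3(BJ)/def2-SVP, 8.0 eV, is larger than the gap from the HOMO of partner A to the LUMO of partner B at B3LYP-D3(BJ)/def2-SVP, 4.4 eV.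

Now for the energies. Here the level is ωB97M-V/def2-TZVP//B3LYP-D3(BJ)/def2-SVP in the gas phase, energies are told in electronic energy and a barrier is measured from the separated molecules, save where something else is named. What does it cost to bend each partner into shape? Here the electronic distortion energy of partner A at B3LYP-D3(BJ)/def2-SVP in the gas phase, 11.0 kcal/mol, is larger than that of partner B, 9.0 kcal/mol. Against that bill stands an electronic interaction energy of -25.5 kcal/mol between the two distorted partners at the transition state at B3LYP-D3(BJ)/def2-SVP in the gas phase.

How high is the climb itself? The calculation gives a barrier of 1.6 kcal/mol in electronic energy above the separated molecules at ωB97M-V/def2-TZVP//B3LYP-D3(BJ)/def2-SVP in the gas phase. The complex of the two partners is the other starting point, with a barrier of 6.2 kcal/mol in electronic energy above the complex of the two partners at ωB97M-V/def2-TZVP//B3LYP-D3(BJ)/def2-SVP in the gas phase. Where does the step end? It closes with a -29.7 kcal/mol reaction energy in electronic energy between the separate, relaxed molecules of the two sides at ωB97M-V/def2-TZVP//B3LYP-D3(BJ)/def2-SVP in the gas phase.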